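`CCO[C:4]1=[CH:6][CH:3]=[CH:8][C@@:9]1(C)[C:2](=O)OC`

A: On the left, C9 of the five-membered ring carries a methyl group and an ester group, attached through C2. Its ring neighbour C4 carries an ethoxy group. Here is the drawing: `CCO[C:4]1=[CH:6][CH:3]=[CH:8][C@@:9]1(C)[C:2](=O)OC>>CCO[C@:4]1([C:2](=O)OC)[CH:6]=[CH:3][CH:8]=[C:9]1C`

B: What changes between the two sides?

A: C2-C9 breaks and C2-C4 forms, so the ester group moves from C9 to C4. C9-C8 and C6-C3 rise to double bonds, and C4-C6 and C3-C8 drop to single bonds.

As drawn, from left to right, this step is a [1,5]-sigmatropic shift of an acyl group around a cyclopentadiene ring.

B: What did the forecaster make of the climb?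

A: The forecaster reasoned that acyl-type groups would migrate in such rings far more easily than alkyl groups. It pictured the ring as the electron-rich partner and the carbonyl carbon as the electron-poor partner. It reasoned that the ethoxy lone pair would push electron density toward C4. The forecaster mistakenly thought that this would make the ring a better donor at the receiving carbon, but the ethoxy group makes C6 and C8 the nucleophilic carbons, not C4. The barrier was expected to sit somewhat below that of an unsubstituted ester migration.

B: And the energy of the step?

A: The forecaster reasoned that moving the methyl group onto the diene would be favorable. It judged that taking the ethoxy group off the diene would cost somewhat more. It mistakenly thought that pairing the oxygen lone pair with the adjacent carbonyl should give some of that back, but in the product the saturated C4 separates the two, so they cannot conjugate. The product was expected to lie above the reactant.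

B: Then let us fix the convention.

A: Barriers are counted from the reactant at its lowest located minimum; unless something else is named they are given in electronic energy, in the gas phase, at ωB97M-V/def2-TZVP//B3LYP-D3(BJ)/def2-SVP.

B: How high is the saddle point?

A: The calculation gives a barrier of 36.1 kcal/mol in electronic energy above the reactant at its lowest located minimum at ωB97M-V/def2-TZVP//B3LYP-D3(BJ)/def2-SVP in the gas phase. The blind forecast of 23.0 kcal/mol for the barrier in electronic energy above the reactant at its lowest located minimum at ωB97M-V/def2-TZVP//B3LYP-D3(BJ)/def2-SVP in the gas phase lies 13.1 kcal/mol under the calculated value.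

B: What comes with the first correction?

A: Zero-point energy is the vibrational energy that a molecule keeps even at absolute zero. That term brings a barrier of 34.6 kcal/mol in electronic energy with zero-point energy above the reactant at its lowest located minimum at ωB97M-V/def2-TZVP//B3LYP-D3(BJ)/def2-SVP in the gas phase. Going from electronic energy to electronic energy with zero-point energy at B3LYP-D3(BJ)/def2-SVP in the gas phase lowers the barrier, counted from the reactant at its lowest located minimum, by 1.5 kcal/mol.

B: And the thermal terms?

A: Next comes a barrier of 34.4 kcal/mol in enthalpy above the reactant at its lowest located minimum at ωB97M-V/def2-TZVP//B3LYP-D3(BJ)/def2-SVP in the gas phase. After that stands a barrier of 35.7 kcal/mol in free energy (harmonic, 1 atm) above the reactant at its lowest located minimum at ωB97M-V/def2-TZVP//B3LYP-D3(BJ)/def2-SVP in the gas phase.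

B: What about the treatment of low modes?

A: That treatment brings a barrier of 35.0 kcal/mol in free energy (low modes after Grimme, 1 atm) above the reactant at its lowest located minimum at ωB97M-V/def2-TZVP//B3LYP-D3(BJ)/def2-SVP in the gas phase.

B: Does the standard state enter?

A: The computed values there are a barrier of 35.7 kcal/mol in free energy (harmonic, 1 M) above the reactant at its lowest located minimum at ωB97M-V/def2-TZVP//B3LYP-D3(BJ)/def2-SVP in the gas phase and a barrier of 35.0 kcal/mol in free energy (low modes after Grimme, 1 M) above the reactant at its lowest located minimum at ωB97M-V/def2-TZVP//B3LYP-D3(BJ)/def2-SVP in the gas phase.

B: Is there a second starting point for the count?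

A: The path has its own starting point, and from there the calculation has a barrier of 36.1 kcal/mol in electronic energy above the minimum at the reactant end of the path at ωB97M-V/def2-TZVP//B3LYP-D3(BJ)/def2-SVP in the gas phase.

B: Where does the step lead?

A: The step has a reaction energy of 9.6 kcal/mol in electronic energy between the minima at the two ends of the path at ωB97M-V/def2-TZVP//B3LYP-D3(BJ)/def2-SVP in the gas phase. The path shows a reaction energy of 10.0 kcal/mol in electronic energy between the minima at the two ends of the path at B3LYP-D3(BJ)/def2-SVP in the gas phase. The two sides show a reaction energy of 7.6 kcal/mol in electronic energy between the separate, relaxed molecules of the two sides at ωB97M-V/def2-TZVP//B3LYP-D3(BJ)/def2-SVP in the gas phase. The blind forecast of 2.0 kcal/mol for the reaction energy in electronic energy between the separate, relaxed molecules of the two sides at ωB97M-V/def2-TZVP//B3LYP-D3(BJ)/def2-SVP in the gas phase lies 5.6 kcal/mol under the calculated value.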